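A: The forecaster had the structures, the bonds that change, the level and the medium, and it had no number from the calculation. The step as drawn is `[NH2+:1](CC1NC(c2nccs2)=N[C@H](C=1C(OCC)=O)c1ccc(Cl)cc1Cl)[C@@:8](OC(C)(C)C)([O-:3])Oc1ccccc1.c1[nH:7][c:4](ccc1)=[O:9]>>[OH:3][C@:8](OC(C)(C)C)([NH:1]CC1NC(=N[C@H](C=1C(=O)OCC)c1ccc(Cl)cc1Cl)c1sccn1)Oc1ccccc1.[c:4]1([n:7]cccc1)[OH:9]`.

B: What can be read off those structures?

A: In the substrate, N1 carries a positive charge and two hydrogens, one of them H1. C8 bears N1, the negatively charged O3, a phenoxy oxygen and a tert-butoxy oxygen. In the pyridone, N7 bears H7 and C4 bears O9 as a carbonyl oxygen. The change drawn is a proton relay through 2-pyridone that turns a zwitterionic tetrahedral adduct into the neutral one. O3-H7 and H1-O9 form, while N1-H1 and N7-H7 break.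

B: What did the forecaster make of the barrier?

A: The forecaster reasoned that the separated charges on nearby atoms would make the reactant very high in energy in the gas phase. It argued that neutralising them should make the step strongly downhill and should keep the barrier down. It expected the barrier to be mainly the cost of compressing the ring of weak contacts between the partners. That cost should also include briefly reaching an ion-pair-like arrangement of ammonium and pyridonate. The forecaster assumed that the light protons would lose zero-point energy along the transfer mode.

B: And the two bonds to H1?

A: The forecaster reasoned that the ammonium nitrogen would be only a modest acid toward a neutral amide-like oxygen. It thought that H1 would move only once the pyridone had gained anionic character. It expected H1 to belong mainly to N1 at the saddle point, with N1-H1 stretched from its usual length. It expected H1-O9 to be an incomplete bond, shortened below a normal weak contact.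

B: Then to the calculation. What is the basis for its energies?

A: On the energies, numbers mean gas-phase free energy (298 K and 1 atm, low modes after Grimme), measured from the minimum at the start of the path; at the reactant end the molecules form a single complex. OrbMol v2 (a neural network potential) produced both geometries and energies.

B: How high is the climb?

A: The computation gives a barrier of 1.3 kcal/mol. The blind forecast of 4.0 kcal/mol for the barrier turned out 2.7 kcal/mol too high. Just one starting arrangement and conformer of the partners was followed.

B: What about H7, the proton that the pyridone gives up?

A: The Wiberg bond orders come from GFN2-xTB. The reactant has N7-H7 measuring 1.04 Å at the reactant end of the path. The saddle point shows a bond order of 0.67 for N7-H7 at the saddle beside a bond order of 0.21 for O3-H7. The product has O3-H7 at 1.00 Å at the product end.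

B: And the two carbon-oxygen bonds, C8-O3 and O9-C4?

A: The saddle point has a bond order of 1.22 for C8-O3 in the transition structure and a bond order of 1.31 for O9-C4.

B: Now H1. What does N1-H1 look like?

A: The reactant has N1-H1 of length 1.05 Å at the reactant end. At the saddle point the computation finds a bond order of 0.38 for N1-H1 in the transition structure and N1-H1 measuring 1.35 Å in the transition state. The guess of 1.15 Å for N1-H1 ended up 0.20 Å too short.

B: And the partner bond on O9?

A: The product has H1-O9 at 0.99 Å in the path's last minimum. The transition state shows a bond order of 0.48 for H1-O9 at the transition state and H1-O9 measuring 1.17 Å at the saddle point. The forecast of 1.40 Å for H1-O9 proved 0.23 Å too long. The guess that H1 would move only once the pyridone had gained anionic character did not hold, as the bond orders put H1's transfer ahead of H7's. The potential aims to copy ωB97M-V in def2-TZVPD. A shift fitted to DFT on like steps lowered the energy of the saddle point by three tenths of a kcal/mol.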